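`CC[CH:4]=[N+:7]=[N-:9].CS[CH:3]=[CH2:8]`

Two bonds have to be made in this step, C4-C3 and N9-C8, and none is broken outright. In the drawn structures C4-N7 drops to a single bond and C3-C8 drops to a single bond, while N7 and N9 remain joined and end as the azo unit of the product `CC[C@@H]1N=NC[C@H]1SC`. The whole change reads `CC[CH:4]=[N+:7]=[N-:9].CS[CH:3]=[CH2:8]>>CC[C@@H:4]1[N:7]=[N:9][CH2:8][C@H:3]1SC`. For the naming of the components, partner A is `CC[CH:4]=[N+:7]=[N-:9]`, which bears C4, N7 and N9, and partner B is `[CH2:8]=[CH:3]SC`, which bears C3 and C8. C4 carries an ethyl group and a hydrogen; N9 is the terminal nitrogen with the formal negative charge, and N7 between them has the formal positive one. On the other side, C3 carries the methylthio group and C8 is an unsubstituted methylene end. The five reacting atoms close a ring of five atoms at the transition state.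

Several things are left open by the drawing. Do the bond changes occur in a single event or in separate phases? How long are the two new contacts at the saddle point, and how much bonding do they hold there? Which way does charge flow between the partners?

On the course of events, along the path the bonds change in one stage. The optimised saddle point has C4-C3 at 2.21 Å and N9-C8 at 2.29 Å at the transition state, against C4-C3 measuring 1.54 Å at the product end of the path and N9-C8 measuring 1.48 Å. Before bonding is quantified a convention is needed: the charges are IAO charges and the bond orders are of Wiberg's kind, in the IAO basis, at B3LYP-D3(BJ)/def2-SVP. By that yardstick, the bond order of C4-C3 at the transition state, 0.36, and that of N9-C8, 0.32, are about the same. For the pair as a whole, on average the two forming bonds stand at 34% of their change in bond order at the transition state, and the transition state is early.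

The direction of electron flow can be approached through the frontier orbitals, where the gap from the HOMO of partner B to the LUMO of partner A at B3LYP-D3(BJ)/def2-SVP, 4.7 eV, is smaller than the gap from the HOMO of partner A to the LUMO of partner B at B3LYP-D3(BJ)/def2-SVP, 6.0 eV. The fragment charges are a separate probe, and by them partner A has given up 0.09 e of charge at the transition state. The two indicators are given here side by side and are not weighed against each other.

What does it cost to bring each partner into the shape it has at the saddle point? A convention for energies comes before the answer: unless something else is named, an energy here is an electronic energy at ωB97M-V/def2-TZVP on geometries from B3LYP-D3(BJ)/def2-SVP in the gas phase, and a barrier is counted from the separated molecules. In the distortion analysis, the electronic distortion energy of partner B at B3LYP-D3(BJ)/def2-SVP in the gas phase, 8.7 kcal/mol, is smaller than that of partner A, 19.0 kcal/mol. Set against these costs is an electronic interaction energy of -14.4 kcal/mol between the two distorted partners at the transition state at B3LYP-D3(BJ)/def2-SVP in the gas phase.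

How high, then, is the climb, and where does the step end? The calculation yields a barrier of 17.0 kcal/mol in electronic energy above the separated molecules at ωB97M-V/def2-TZVP//B3LYP-D3(BJ)/def2-SVP in the gas phase. For the ring closure as a whole it gives a reaction energy in electronic energy between the separate, relaxed molecules of the two sides at ωB97M-V/def2-TZVP//B3LYP-D3(BJ)/def2-SVP in the gas phase that comes to -39.6 kcal/mol.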